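Which bonds have to be made, and which broken, when you read this reaction from left to right: `CC(C)[C:8](C)=[C:9]=O.CC(F)=[C:3]=[O:6]>>C/C(F)=[C:3]1/[C@:8](C)(C(C)C)[C:9](=O)[O:6]1`? As drawn, from left to right, this step is a [2+2] cycloaddition of two ketenes to a 4-alkylidene beta-lactone (the diketene type). Two bonds have to be made, C8-C3 and C9-O6. Does any bond have to break outright? None does: C8-C9 drops to a single bond, and C3-O6 drops to a single bond.

Now look at the molecules you start from. In the left-hand ketene, C8 is doubly bonded to C9, C9 is doubly bonded to an oxygen atom, and C8 bears a methyl group and an isopropyl group. The right-hand molecule is a ketene as well. Its central carbon is C3, doubly bonded on one side to O6 and on the other to a carbon bearing a methyl group and a fluorine atom.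

Which atoms does each molecule bring to the new bonds? The left-hand ketene brings C8, its substituted end, and C9, its central carbon. The right-hand ketene brings C3, its central carbon, and O6, its oxygen. You therefore pair C8 with C3, and C9 with O6.

And what is new in the product? You now have a four-membered ring of C3, C8, C9 and O6. C8 bears its methyl and isopropyl groups and two ring bonds, which makes four different substituents. C3 holds an exocyclic double bond to the carbon with the methyl group and the fluorine atom. C9 holds an exocyclic double bond to its oxygen, and O6 links C3 and C9.

B3LYP-D3(BJ)/def2-SVP, gas phase, for energies, geometries and harmonic frequencies alike; in this class two molecules meet at the saddle point, and both barriers count from the separated molecules. Added here is the change in zero-point energy, the energy that a molecule's vibrations keep even at absolute zero. This reaction's barrier: 2.9 kcal/mol in electronic energy, 4.3 kcal/mol with zero-point energy; the correction is +1.4 kcal/mol. 272 reactions of the class are counted: their median correction is +1.3 kcal/mol, and four of five run from +0.8 kcal/mol to +1.9 kcal/mol. Among these reactions a correction of +1.3 kcal/mol brought the electronic barrier to the one with zero-point energy, within a margin of 0.6 kcal/mol, in at least four cases in five. For this reaction the sum is 4.2 kcal/mol, the computed barrier 4.3 kcal/mol: a gap of 0.1 kcal/mol, inside the margin.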